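I start with the step as drawn: `C[C:7]1=[CH:9][C@H:6](C)[S:4](=O)(=O)[CH2:3]1>>C[C:7](/[CH:9]=[CH:6]\C)=[CH2:3].O=[S:4]=O`. I read the left side. It is a five-membered ring, and S4 is one of its atoms. S4 carries two oxygens, each drawn with a double bond. S4 has two carbon neighbours in the ring, C3 and C6. C3 is a bare methylene group. C6 carries one hydrogen and a methyl group, and it is a stereocentre. C6 is bonded to C9, a ring carbon with one hydrogen. C9 is double-bonded to C7. C7 carries the second methyl group and is bonded to C3, and that closes the ring. The ring has one carbon-carbon double bond, and neither of its carbons is bonded to S4.

Now the right side. I see two molecules there. One is sulfur dioxide, with S4 and both its oxygens. The other is an open chain of carbons, the diene, with both methyl groups still in place. I can write down the changes from that. C6-S4 breaks. C3-S4 breaks. C6-C9 rises to a double bond. C7-C3 rises to a double bond. C9-C7 drops to a single bond. I commit to that list of five changes.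

The step drawn here, read from left to right, is a cheletropic loss of sulfur dioxide from a 3-sulfolene to a diene.

Now I set out what is open. Where on the path does the transition state lie? How high is it? Do C6-S4 and C3-S4 change together or one after the other? How many stages does the path have?

I need two conventions before I read any values. The bond orders are of Wiberg's kind, in the IAO basis and the charges are IAO charges. Energies are given in electronic energy at B3LYP-D3(BJ)/def2-SVP in the gas phase, unless something else is named, and a barrier is counted from the minimum at the reactant end of the path.

I take the position of the transition state. The transition state lies at 53% of the stretch of the path in which the bonds change. Judged by how far the bond changes have come, the transition state is central.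

Next I look at the two carbon-sulfur bonds at the top of the path. In the calculation, at 53% of the stretch of the path in which the bonds change the electronic energy at B3LYP-D3(BJ)/def2-SVP in the gas phase is 24.0 kcal/mol above the minimum at the reactant end of the path, with C6-S4 at 2.49 Å (bond order 0.25), C3-S4 at 2.23 Å (0.39). The climb to that saddle point comes out as a 24.0 kcal/mol barrier in electronic energy above the minimum at the reactant end of the path at B3LYP-D3(BJ)/def2-SVP in the gas phase. Beside it I set a 38.7 kcal/mol barrier in electronic energy above the minimum at the reactant end of the path at ωB97M-V/def2-TZVP//B3LYP-D3(BJ)/def2-SVP in the gas phase.

Now the question of sequence. I check where each of the two bonds reaches its midway mark. C6-S4 is half changed at 42% of the stretch of the path in which the bonds change, and C3-S4 is half changed at 53% of that stretch.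

I also asked about stages. The path has a single stage.

Then I move on beyond the top. The two carbon-sulfur bonds are still what I watch, and I look at their lengths and bond orders once more. Here the calculation has it that at 98% of the stretch of the path in which the bonds change the electronic energy at B3LYP-D3(BJ)/def2-SVP in the gas phase is 12.8 kcal/mol above the minimum at the reactant end of the path, with C6-S4 at 2.92 Å (bond order 0.03), C3-S4 at 2.73 Å (0.09). At 98% of that stretch the path is not yet at its end: the energy there lies 8.4 kcal/mol above the minimum at the product end of the path. The step has a 4.4 kcal/mol reaction energy in electronic energy between the minima at the two ends of the path at B3LYP-D3(BJ)/def2-SVP in the gas phase. B3LYP-D3(BJ)/def2-SVP puts this step's reaction energy too low: on the same geometries ωB97M-V/def2-TZVP gives +16.8 kcal/mol.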